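How high is the barrier of this step, and what is its reaction energy, at each level of theory applied to its optimised structures?

In the five-membered ring of `O=[c:7]1[o:2][c:9](-c2ccc(-c3cccc(F)c3)cc2)[n:1][s:3]1`, C7 carries the exocyclic carbonyl oxygen and is bonded to O2 and S3. C9 is bonded to O2 and N1, and it bears a para-substituted phenyl ring whose other substituent is a meta-fluorophenyl group. N1 and S3 are bonded to each other and close the ring. The reaction as drawn is `O=[c:7]1[o:2][c:9](-c2ccc(-c3cccc(F)c3)cc2)[n:1][s:3]1>>O=[C:7]=[O:2].Fc1cccc(-c2ccc([C:9]#[N+:1][S-:3])cc2)c1`. Two bonds break, C9-O2 and S3-C7. C7-O2 rises to a double bond. In the other product, C9 and N1 are joined by a triple bond as drawn, with a formal positive charge on N1 and a formal negative charge on S3. The step drawn here, read from left to right, is a loss of carbon dioxide from a 1,3,4-oxathiazol-2-one to a nitrile sulfide.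

The saddle point and the minima on both sides were optimised at B3LYP-D3(BJ)/def2-SVP, and each other level is a single point on those geometries. How high is the barrier at the level of the optimisation, and how far apart do the two sides lie? The level is B3LYP-D3(BJ)/def2-SVP in the gas phase and the energies are given in electronic energy, unless something else is named; a barrier is counted from the reactant at its lowest located minimum. The calculation gives a barrier in electronic energy above the reactant at its lowest located minimum at B3LYP-D3(BJ)/def2-SVP in the gas phase that comes to 33.8 kcal/mol. Between the two sides lies a reaction energy in electronic energy between the separate, relaxed molecules of the two sides at B3LYP-D3(BJ)/def2-SVP in the gas phase that comes to 14.5 kcal/mol.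

What do two further basis sets give when the functional of the optimisation is kept? The first single point yields a barrier in electronic energy above the reactant at its lowest located minimum at B3LYP-D3(BJ)/6-31G(d)//B3LYP-D3(BJ)/def2-SVP in the gas phase that comes to 34.2 kcal/mol. Beside it stands a reaction energy in electronic energy between the separate, relaxed molecules of the two sides at B3LYP-D3(BJ)/6-31G(d)//B3LYP-D3(BJ)/def2-SVP in the gas phase that comes to 15.1 kcal/mol. Set against B3LYP-D3(BJ)/def2-SVP, B3LYP-D3(BJ)/6-31G(d)//B3LYP-D3(BJ)/def2-SVP moves the barrier, counted from the reactant at its lowest located minimum, by 0.4 kcal/mol, which counts as about the same, both in electronic energy in the gas phase. The second single point yields a barrier in electronic energy above the reactant at its lowest located minimum at B3LYP-D3(BJ)/def2-TZVP//B3LYP-D3(BJ)/def2-SVP in the gas phase that comes to 33.2 kcal/mol. For the two sides it has a reaction energy in electronic energy between the separate, relaxed molecules of the two sides at B3LYP-D3(BJ)/def2-TZVP//B3LYP-D3(BJ)/def2-SVP in the gas phase that comes to 11.6 kcal/mol. Set against B3LYP-D3(BJ)/def2-SVP, B3LYP-D3(BJ)/def2-TZVP//B3LYP-D3(BJ)/def2-SVP moves the barrier, counted from the reactant at its lowest located minimum, by 0.6 kcal/mol, which counts as about the same, both in electronic energy in the gas phase.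

What does a second functional give, again with two basis sets? One single point comes out with a barrier in electronic energy above the reactant at its lowest located minimum at ωB97X-D/def2-SVP//B3LYP-D3(BJ)/def2-SVP in the gas phase that comes to 40.5 kcal/mol. Its counterpart for the two sides is a reaction energy in electronic energy between the separate, relaxed molecules of the two sides at ωB97X-D/def2-SVP//B3LYP-D3(BJ)/def2-SVP in the gas phase that comes to 18.8 kcal/mol. Set against B3LYP-D3(BJ)/def2-SVP, ωB97X-D/def2-SVP//B3LYP-D3(BJ)/def2-SVP raises the barrier, counted from the reactant at its lowest located minimum, by 6.8 kcal/mol, both in electronic energy in the gas phase. The other single point comes out with a barrier in electronic energy above the reactant at its lowest located minimum at ωB97X-D/6-311+G(d,p)//B3LYP-D3(BJ)/def2-SVP in the gas phase that comes to 38.1 kcal/mol. Here the two sides are separated by a reaction energy in electronic energy between the separate, relaxed molecules of the two sides at ωB97X-D/6-311+G(d,p)//B3LYP-D3(BJ)/def2-SVP in the gas phase that comes to 14.8 kcal/mol. Set against B3LYP-D3(BJ)/def2-SVP, ωB97X-D/6-311+G(d,p)//B3LYP-D3(BJ)/def2-SVP raises the barrier, counted from the reactant at its lowest located minimum, by 4.3 kcal/mol, both in electronic energy in the gas phase.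

And a third functional? Its single point delivers a barrier in electronic energy above the reactant at its lowest located minimum at M06-2X/6-31G(d)//B3LYP-D3(BJ)/def2-SVP in the gas phase that comes to 41.3 kcal/mol. For the two sides there is a reaction energy in electronic energy between the separate, relaxed molecules of the two sides at M06-2X/6-31G(d)//B3LYP-D3(BJ)/def2-SVP in the gas phase that comes to 19.9 kcal/mol. Set against B3LYP-D3(BJ)/def2-SVP, M06-2X/6-31G(d)//B3LYP-D3(BJ)/def2-SVP raises the barrier, counted from the reactant at its lowest located minimum, by 7.5 kcal/mol, both in electronic energy in the gas phase.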